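The reaction as drawn, `c1cnccc1/[CH:1]=[CH:3]/C(c1c[nH]c2ccccc21)=O.[CH:4]1=[CH:6][CH:8]=[CH:2]C1.c1c(NC(=S)NC2CCCCC2)cc(C(F)(F)F)cc1C(F)(F)F>>[C@@H:4]12[CH:6]=[CH:8][C@@H:2]([C@H:1](c3ccncc3)[C@H:3]1C(c1c3ccccc3[nH]c1)=O)C2.FC(F)(c1cc(cc(NC(=S)NC2CCCCC2)c1)C(F)(F)F)F`, puts a carbonyl group on C3 and a pyridine ring on C1, the two atoms of the alkene C3-C1. The carbonyl carbon is joined on its other side to a carbon of the five-membered ring of an indole, and the pyridine ring is attached through the ring carbon opposite its nitrogen. The cyclopentadiene is a five-membered ring: its double bonds are C2-C8 and C6-C4, C8-C6 joins them, and a methylene group links C2 to C4. The aryl cyclohexyl thiourea stands unchanged on both sides of the arrow. Its aryl ring carries two trifluoromethyl groups, and each of its nitrogens carries a hydrogen.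

As drawn, the step is a Diels-Alder reaction of an unsaturated carbonyl compound with a thiourea beside it.

Two bonds form, C1-C2 and C3-C4. C3-C1, C2-C8 and C6-C4 each drop to a single bond, and C8-C6 becomes double.

The forecaster saw the drawings, the bonds that change, the method and what was asked, but no number. The forecaster reasoned that the alkene carried an acceptor at each end, the ketone on C3 and the pyridine ring on C1. The forecaster judged the ketone a weakened acceptor because the indole nitrogen donated into the carbonyl through the ring. It expected such an alkene to be noticeably less reactive than a simple vinyl ketone. The forecaster reasoned that the thiourea would bind the ketone oxygen and make C1 more electrophilic. It concluded that this activation would bring the barrier slightly down. The forecaster reasoned that the same carbonyl polarisation would make C1 the site of earlier bond formation. It expected C1-C2 to be shorter than C3-C4 in the transition state. It reasoned that the opposing pull of the pyridine ring would moderate this difference. Behind both geometries and energies stands OrbMol v2, a neural network potential. The potential was trained to match ωB97M-V/def2-TZVPD. A small network trained on similar steps at the potential's target DFT level corrected both geometries and energies.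

How long are the two forming bonds at the saddle point? C3-C4 at the transition state, 2.35 Å, is longer than C1-C2, 2.11 Å. The blind guess of 2.13 Å for C1-C2 at the saddle was 0.02 Å too long. For the second forming bond, the forecast of 2.45 Å for C3-C4 turned out 0.10 Å too long.

The Wiberg bond orders stem from GFN2-xTB. The two forming bonds show a bond order of 0.35 for C1-C2 at the transition state and a bond order of 0.24 for C3-C4. The alkene bond of the substrate shows a bond order of 1.42 for C3-C1. Within the cyclopentadiene the computation shows a bond order of 1.44 for C2-C8, a bond order of 1.39 for C8-C6 and a bond order of 1.51 for C6-C4. The two new bonds stand at C1-C2 at 1.57 Å at the product end and C3-C4 at 1.57 Å at the path's end.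

Gas-phase electronic energy is meant, measured from the path's first minimum; at the reactant end the molecules lie together as a single complex.

How high is the climb? The calculation arrives at a 17.8 kcal/mol barrier. The blind forecast of 17.0 kcal/mol for the barrier ended up 0.8 kcal/mol too low. The step as a whole has an energy of reaction of -21.3 kcal/mol from the first minimum to the last, with the products still together as one complex. The barrier starts from one conformer and arrangement of the partners, and a lower one may exist. A hydrogen bond that is not drawn joins a hydrogen on nitrogen of the aryl cyclohexyl thiourea to a carbonyl oxygen at all three points. The carbonyl group on the alkene lies under the diene (endo), and the other approach is not told here.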